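Bonds to make and break, by label, in `CC(C)O/C=[C:3]1\[CH2:4][C:6](=O)[O:1]1>>CC(C)OC=[C:3]=[O:1].O=[C:6]=[CH2:4]`: C4-C3 and C6-O1 are the two that break, and C4-C6 and O1-C3 are the two that gain double-bond character. The step drawn here, read from left to right, is a [2+2] cycloreversion of a 4-alkylidene beta-lactone to two ketenes.

Start with the reactant. Its ring has four atoms, running C3, C4, C6, O1 and back to C3. C3 is an alkene carbon: outside the ring it carries a double bond to a carbon bearing one hydrogen and an isopropoxy group, and inside the ring it has single bonds to C4 and O1. C4 is a plain methylene with two hydrogens, placed between C3 and C6. C6 is the carbonyl carbon of the lactone, and its carbonyl oxygen has no label and stays doubly bonded to it on both sides of the arrow. O1 is the ring oxygen, so it links C3 and C6.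

The bonds that break, C4-C3 and C6-O1, lie opposite each other in the ring. Each of the other two ring bonds, C4-C6 and O1-C3, rises to a double bond. The ring is gone and there are two ketenes. In one, C3 has a new double bond to O1 and keeps its double bond to the carbon with the isopropoxy group. In the other, C6 has a new double bond to C4, which is now a methylene end, and C6 keeps its carbonyl oxygen. The isopropoxy group is the one substituent in the step other than hydrogen, and it stays with the ketene that holds C3.

Electronic energies in the gas phase, barriers from the reactant at its lowest located minimum; both levels on geometries from B3LYP-D3(BJ)/def2-SVP. +0.4 kcal/mol: by so much this step's barrier moves from M06-2X/def2-TZVP, 51.8 kcal/mol, to ωB97M-V/def2-TZVP, 52.2 kcal/mol. In its class, 55 steps computed alike, the same change comes to +0.5 kcal/mol in the median and to between +0.1 kcal/mol and +1.0 kcal/mol in eight of ten: this step lies inside that span. Between M06-2X/def2-TZVP and ωB97M-V/def2-TZVP the class's median move is small, +0.5 kcal/mol: on a next step of this class computed alike it is the allowance that counts: 0.5 kcal/mol around the barrier at M06-2X/def2-TZVP with the median added, as in eight of ten or more of these steps. For this step the sum is 52.3 kcal/mol and the barrier at ωB97M-V/def2-TZVP 52.2 kcal/mol: 0.1 kcal/mol apart, within the allowance; with nothing added the two barriers lie 0.4 kcal/mol apart; this step is one of the 55 steps counted.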